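`COC(=O)[N:9]=[N+:4]=[N-:5].CCOC(=O)C[C:2]#[CH:7]`

In the azide, the reacting atom N9 carries a methoxycarbonyl group, whose carbonyl carbon is bonded directly to it. N4 is the central atom of the azide chain, with a formal positive charge, and N5 is its terminal atom, with a formal negative charge. In the alkyne, C7 is the terminal carbon and bears a hydrogen. C2 is the internal carbon and bears a methylene group, which links it to the carbonyl carbon of an ethyl ester. The ester group stands next to C2 with one atom between, whereas the methoxycarbonyl group sits on N9 itself.

The reaction as drawn is `COC(=O)[N:9]=[N+:4]=[N-:5].CCOC(=O)C[C:2]#[CH:7]>>CCOC(=O)C[c:2]1[n:5][n:4][n:9](C(=O)OC)[cH:7]1`. As drawn, from left to right, this step is a 1,3-dipolar cycloaddition of an azide to an alkyne. Two bonds form, N9-C7 and N5-C2. Each new bond links a nitrogen to a carbon: N9, the atom with the methoxycarbonyl group, goes to C7, the atom with the hydrogen, and N5, the terminal atom of the chain, goes to C2, the atom with the methylene group. The product as drawn holds a five-membered ring. Going round it, the members are C2, N5, N4, N9 and C7. N9 keeps its methoxycarbonyl group there, C2 its methylene group and C7 its hydrogen.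

What follows is electronic energy at B3LYP-D3(BJ)/def2-SVP in the gas phase, with each barrier counted from the complex of the two partners, wherever nothing else is named. Bond orders are Wiberg bond orders in the IAO basis and charges are IAO charges. Along the path, the atoms to look at are N9 and C7 on one side and N5 and C2 on the other. The point at 1% of the stretch of the path in which the bonds change has an electronic energy at B3LYP-D3(BJ)/def2-SVP in the gas phase of 15.9 kcal/mol above the complex of the two partners, with 2.44 Å for N9-C7 (bond order 0.07), 2.60 Å for N5-C2 (0.06). Where does the transition state lie? The transition state comes at 32% of the stretch of the path in which the bonds change. How much of their change in bond order have the two forming bonds made at that point? The two forming bonds have made 23% of their change in bond order at the transition state, on average: by that measure (under 40% early, over 60% late) it is early; where it lies on the way, in per cent of the stretch, is another measure. How high is the barrier? The calculation gives a barrier that comes to 22.5 kcal/mol in electronic energy above the complex of the two partners at B3LYP-D3(BJ)/def2-SVP in the gas phase, alongside a barrier that comes to 26.3 kcal/mol in electronic energy above the complex of the two partners at ωB97M-V/def2-TZVP//B3LYP-D3(BJ)/def2-SVP in the gas phase. The path runs in one stage. Toward the close of the stretch, what lengths and bond orders do N9-C7 and N5-C2 reach? The point at 99% of the stretch of the path in which the bonds change has an electronic energy at B3LYP-D3(BJ)/def2-SVP in the gas phase of 40.6 kcal/mol below the complex of the two partners, with 1.50 Å for N9-C7 (bond order 1.11), 1.40 Å for N5-C2 (1.21). The point at 99% of that stretch is not the path's end: its energy stands 18.1 kcal/mol above the minimum at the product end of the path. The step has a -58.7 kcal/mol reaction energy in electronic energy between the minima at the two ends of the path at B3LYP-D3(BJ)/def2-SVP in the gas phase.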